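Question: starting from the drawn structures of `CCC(=O)C(C)(C)[C:9]#[CH:7].C[S:3][OH:1]>>CCC(=O)C(C)(C)/[CH:9]=[CH:7]/[S@:3](C)=[O:1]`, which bonds change, what does the transition state look like, how high is the barrier and where does the step end?

C9-H1 and C7-S3 have to form, and O1-H1 has to break. As drawn, from left to right, this step is a syn addition of a sulfenic acid to an alkyne over five centres, giving the vinyl sulfoxide. Partner A is `[CH:7]#[C:9]C(C)(C)C(=O)CC`, which bears C7 and C9, and partner B is `C[S:3][OH:1]`, which bears O1, S3 and H1. In the drawing, C7 is the terminal alkyne carbon and bears its own hydrogen, while C9 is joined to a quaternary carbon that carries two methyl groups and the ketone carbonyl. S3 bears a methyl group and O1, and O1 bears H1. In the drawn product, the former H1 sits on C9, S3 sits on C7, O1 stays on S3 as the sulfoxide oxygen, and the single bond S3-O1 and the triple bond C9-C7 have each become a double bond.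

How long are the three bonds at the transition state? The optimised saddle point has lengths of 1.44 Å for C9-H1 and 2.37 Å for C7-S3 and 1.16 Å for O1-H1 at the transition state. It also has a single imaginary frequency of 977i cm-1. Within that mode, C9-H1 makes up 55% of the stretching of the three forming and breaking bonds in the imaginary mode, and O1-H1 makes up 44% of the stretching of the three forming and breaking bonds in the imaginary mode. C7-S3 makes up 1% of the stretching of the three forming and breaking bonds in the imaginary mode.

Charges are IAO charges and bond orders are Wiberg bond orders in the IAO basis, at B3LYP-D3(BJ)/def2-SVP. On that footing, how far has each bond come? For the two new bonds, the bond order of C9-H1 at the transition state, 0.36, and that of C7-S3, 0.40, are about the same. On the oxygen side, the saddle point shows a bond order of 0.52 for O1-H1 at the transition state. C9-H1 has covered 38% of the way to its product bond order, and C7-S3 has covered 45% of the way to its product bond order. O1-H1 has covered 38% of the way to its product bond order. Across the three, the three forming and breaking bonds have made 41% of their change in bond order on average, and the transition state is central.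

Does the loss of H1 from O1 run with its arrival on C9? Along the path O1-H1 and C9-H1 change together, and at the transition state, O1-H1 and C9-H1 are about equally far along. The path runs in one stage, with a synchronicity of 0.94 at the transition state.

Which molecule hands over electrons? Partner B has given up 0.16 e of charge at the transition state, and partner A has taken up 0.16 e of charge at the transition state. Two atoms can be compared along the path. The charges are -0.02 e on C9 at the reactant end of the path and -0.18 e on C9 at the transition state. For sulfur, the figures are 0.33 e on S3 at the reactant end of the path and 0.63 e on S3 at the transition state.

How high is the step? Barriers are counted from the complex of the two partners; unless something else is named they are given in electronic energy with zero-point energy, in the gas phase, at ωB97M-V/def2-TZVP//B3LYP-D3(BJ)/def2-SVP. The calculation gives a barrier of 19.3 kcal/mol at ωB97M-V/def2-TZVP//B3LYP-D3(BJ)/def2-SVP in the gas phase, in electronic energy with zero-point energy, above the complex of the two partners.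

What does it cost to bend each molecule into its shape at the saddle point? The electronic distortion energy of partner A at B3LYP-D3(BJ)/def2-SVP in the gas phase, 18.7 kcal/mol, and that of partner B, 19.3 kcal/mol, are about the same. The 18.7 kcal/mol of electronic energy to distort partner A, the 19.3 kcal/mol of electronic energy to distort partner B and the electronic interaction energy of -29.4 kcal/mol between them add up to the barrier of 8.6 kcal/mol in electronic energy above the separated molecules at B3LYP-D3(BJ)/def2-SVP in the gas phase.

Where does the step end? The computed path closes with a -22.4 kcal/mol reaction energy at ωB97M-V/def2-TZVP//B3LYP-D3(BJ)/def2-SVP in the gas phase, in electronic energy with zero-point energy, between the minima at the two ends of the path.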